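Here is the reaction on the board today: `c1(N[c:2]2[cH:9][cH:6]ncn2)ccc(cc1)C(=O)Nc1snc(-c2ccc(cc2)Cl)c1.[CH3:7]>>[CH:6]1N=CN=[C:2](Nc2ccc(cc2)C(Nc2cc(-c3ccc(Cl)cc3)ns2)=O)[C@@H:9]1[CH3:7]`. The forecaster thought at once of a methyl radical adding to C9 of the pyrimidine ring. It reasoned that the new carbon-carbon bond would disturb the conjugation of the ring. It expected the unpaired electron to land on C6 and to spread through the neighbouring framework.

What should such a barrier cost? The forecaster assumed that additions of this sort to benzene-like rings would pay mainly for that disturbed conjugation. You can then follow how it weighed this particular site. The forecaster judged C9 to be the least electron-poor ring carbon, so a mildly nucleophilic radical would find it unactivated. It expected attack here to place spin on carbons and not on the ring nitrogens, and that would gain less than attack at the other ring carbons.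

Other things should pull the opposite way. The forecaster thought that the neighbouring amino group would enrich C9. It expected the ring to be somewhat more polarizable, and it expected the large conjugated substituent to add dispersion attraction during the approach. The forecaster concluded that the barrier would sit close to that of benzene itself.

And the forming bond? The forecaster pictured a reactant-like transition state because the step should be moderately exothermic despite the lost conjugation. It expected C9-C7 to be long at that saddle point, in keeping with what it assumed for methyl additions to such rings.

What happens here is an addition of a small carbon radical to a carbon of a six-membered aromatic ring.

Now you can turn to the calculation. For everything that comes next, numbers mean gas-phase electronic energy, measured from the isolated molecules. A neural network potential named OrbMol v2 supplied both geometries and energies.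

What of the step as a whole? The calculation arrives at a -19.0 kcal/mol reaction energy, between the isolated, relaxed molecules of both sides. And how high does the barrier lie? Here you meet an 8.2 kcal/mol barrier. The blind guess of 9.0 kcal/mol for the barrier proved 0.8 kcal/mol too high. The barrier rests on a single initial conformer.

What about the two ring bonds at C9? You meet C9-C6 at 1.37 Å at the path's reactant end and C2-C9 at 1.40 Å at the path's reactant end. Next to them, the computation finds C9-C6 of length 1.40 Å at the transition state and C2-C9 at 1.43 Å at the saddle. Then come C9-C6 at 1.50 Å at the product end of the path and C2-C9 at 1.51 Å at the product end. The new bond stands beside them as C9-C7 at 1.54 Å at the product end of the path. At the transition state the optimised structure has C9-C7 at 2.21 Å in the transition structure. The guess of 2.29 Å for C9-C7 lay 0.08 Å too long. The potential was fitted to ωB97M-V/def2-TZVPD. The energy of the separated reactants was raised by four tenths of a kcal/mol, a correction fitted to DFT on steps of this kind.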